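`C/[N:6]=[C:7](N)/[C:8](O)=[CH:5]/C`

The ring of atoms in which the bonds of this step change has four members at the saddle point, namely C5, N6, C7 and C8, and the reaction as drawn is `C/[N:6]=[C:7](N)/[C:8](O)=[CH:5]/C>>C[N:6]1[C:7](N)=[C:8](O)[CH:5]1C`. A class here gathers steps in which the same bonds change; in this step a carbon-nitrogen bond forms, a carbon-carbon single bond becomes a double bond, a carbon-carbon double bond becomes a single bond and a carbon-nitrogen double bond becomes a single bond; its fellow members are steps that start from one molecule, from a public data set, recomputed here. For the class it counts which bonds change and which of them share an atom, nothing else in the molecule; no member has more than 9 non-hydrogen atoms. The reactant is an open chain. N6 carries a methyl group and stands in a double bond to C7. C7 carries an amino group and is joined by a single bond to C8. C8 carries a hydroxyl group and stands in a double bond to C5, which carries one hydrogen and a methyl group. N6 and C5 are the two ends of this chain of four atoms, and the reactant has no bond between them. The new bond C5-N6 forms between these ends. In the same step C8-C5 drops to a single bond, C7-C8 rises to a double bond and C7-N6 drops to a single bond. The product is a four-membered ring: N6, with its methyl group, is now an amine nitrogen bound to two ring carbons, C5 is a saturated ring carbon bearing hydrogen and methyl, and the ring double bond carries the amino group on C7 and the hydroxyl group on C8. Both barriers count from the minimum at the reactant end of the path, at B3LYP-D3(BJ)/def2-SVP in the gas phase, with geometries and harmonic frequencies of that level; in this class one molecule passes through the saddle point. To the electronic barrier is added the change in zero-point energy, the energy that a molecule's vibrations keep even at absolute zero. -1.1 kcal/mol: that is the correction of this step, whose barrier is 53.0 kcal/mol in electronic energy and 51.9 kcal/mol with zero-point energy. 212 steps counted for the class: a median correction of -1.3 kcal/mol, four in five between -2.0 kcal/mol and -0.8 kcal/mol; this step's correction lies inside that range. For a further step of the class: its electronic barrier less 1.3 kcal/mol, margin 0.7 kcal/mol: enough in at least four of five counted steps. Applied here the rule yields 51.7 kcal/mol, the calculation 51.9 kcal/mol; that leaves 0.2 kcal/mol, which is inside the margin.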